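Look at what sits next to the reacting atoms in `CC(C)/[CH:5]=[S+:4]/[O-:8].O=C[CH:9]=[CH2:7]>>CC(C)[C@H:5]1[S:4][O:8][CH2:7][C@H:9]1C=O`. C5 carries an isopropyl group and a hydrogen, and its double bond runs to S4, which bears O8. The other partner has an aldehyde group on C9, and C7 is a plain methylene end. What must change? C5-C9 forms and O8-C7 forms. C5-S4 drops to a single bond, and C9-C7 drops to a single bond. The drawn product holds a five-membered ring through C5, S4, O8, C7 and C9.

As drawn, from left to right, this step is a 1,3-dipolar cycloaddition of a sulfine (a thiocarbonyl oxide) to an alkene.

What would you have said from these structures alone? The forecaster reasoned that the dipole was reactive but not strongly activated. It reasoned that the branched group on C5 would raise the barrier a little. The forecaster reasoned that trading two pi bonds for two sigma bonds should be strongly downhill. It expected the weak sulfur-oxygen single bond in the ring and the lost conjugation of the alkene to temper this.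

Barriers are counted from the separated molecules; unless something else is named they are given in electronic energy, in the gas phase, at ωB97M-V/def2-TZVP//B3LYP-D3(BJ)/def2-SVP. So how high is the climb? The calculation gives a 15.6 kcal/mol barrier in electronic energy above the separated molecules at ωB97M-V/def2-TZVP//B3LYP-D3(BJ)/def2-SVP in the gas phase. The blind forecast of 18.0 kcal/mol for the barrier in electronic energy above the separated molecules at ωB97M-V/def2-TZVP//B3LYP-D3(BJ)/def2-SVP in the gas phase lies 2.4 kcal/mol over the calculated value.

You can now move from one kind of energy to the next. With zero-point energy you have a 17.4 kcal/mol barrier in electronic energy with zero-point energy above the separated molecules at ωB97M-V/def2-TZVP//B3LYP-D3(BJ)/def2-SVP in the gas phase. Enthalpy brings a 16.5 kcal/mol barrier in enthalpy above the separated molecules at ωB97M-V/def2-TZVP//B3LYP-D3(BJ)/def2-SVP in the gas phase.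

The next quantity is the one that enters a rate constant: the thermodynamic gap, at a given temperature, between the saddle point and what it is made from. The harmonic treatment yields a 30.6 kcal/mol barrier in free energy (harmonic, 1 atm) above the separated molecules at ωB97M-V/def2-TZVP//B3LYP-D3(BJ)/def2-SVP in the gas phase. What about the low modes? Treating them differently gives a 30.9 kcal/mol barrier in free energy (low modes after Grimme, 1 atm) above the separated molecules at ωB97M-V/def2-TZVP//B3LYP-D3(BJ)/def2-SVP in the gas phase. And the standard state? Changing it, you arrive at a 29.0 kcal/mol barrier in free energy (low modes after Grimme, 1 M) above the separated molecules at ωB97M-V/def2-TZVP//B3LYP-D3(BJ)/def2-SVP in the gas phase. The harmonic treatment in that standard state has a 28.7 kcal/mol barrier in free energy (harmonic, 1 M) above the separated molecules at ωB97M-V/def2-TZVP//B3LYP-D3(BJ)/def2-SVP in the gas phase.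

Where does the step lead? The path ends with a -23.6 kcal/mol reaction energy in electronic energy between the minima at the two ends of the path at ωB97M-V/def2-TZVP//B3LYP-D3(BJ)/def2-SVP in the gas phase. The geometry level has a -27.7 kcal/mol reaction energy in electronic energy between the minima at the two ends of the path at B3LYP-D3(BJ)/def2-SVP in the gas phase. The relaxed molecules show a -31.6 kcal/mol reaction energy in electronic energy between the separate, relaxed molecules of the two sides at ωB97M-V/def2-TZVP//B3LYP-D3(BJ)/def2-SVP in the gas phase. The blind forecast of -22.0 kcal/mol for the reaction energy in electronic energy between the separate, relaxed molecules of the two sides at ωB97M-V/def2-TZVP//B3LYP-D3(BJ)/def2-SVP in the gas phase lies 9.6 kcal/mol over the calculated value.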